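Which groups sit at the reacting atoms? In `CC(C)(C)[NH2+:7][BH3-:6]`, N7 bears a tert-butyl group and H7 and is bonded to the boron B6, which bears H6; N7 has a positive formal charge and B6 a negative one. In `C[N:2]=[CH2:9]`, N2 bears a methyl group and is double-bonded to the methylene end C9.

What is the step as drawn? The reaction is `CC(C)(C)[NH2+:7][BH3-:6].C[N:2]=[CH2:9]>>CC(C)(C)[NH:7][BH2:6].C[NH:2][CH3:9]`. The step drawn here, read from left to right, is a transfer of two hydrogens from an amine borane to an imine.

Which bonds change? H7 passes from N7 to N2: H7-N7 breaks and H7-N2 forms. H6 passes from B6 to C9: B6-H6 breaks and H6-C9 forms. C9-N2 drops to a single bond.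

What stands on the product side? In `[BH2:6][NH:7]C(C)(C)C`, N7 bears one hydrogen, B6 bears two, and neither atom has a formal charge. In `C[NH:2][CH3:9]`, N2 bears the former H7, and C9 with H6 is a methyl group.

The geometries are those optimised in the gas phase, and a solvent model enters by single-point energies on them; every barrier here is an electronic energy at B3LYP-D3(BJ)/def2-SVP; barriers are heights above the separated molecules.

This step's barrier is 4.6 kcal/mol in the gas phase and 12.6 kcal/mol in a conductor-like polarizable continuum model of acetonitrile; that makes a shift of +8.0 kcal/mol.

With 117 steps of this class counted, the shift of the barrier has +9.4 kcal/mol as its median and +6.9 kcal/mol to +11.1 kcal/mol as the span of eight in ten; this step belongs to those counted and lies within that span.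

Should a further step of the class come up, the class's rule gives that step's barrier in the conductor-like model of acetonitrile as the one in the gas phase plus 9.4 kcal/mol, plus or minus 2.5 kcal/mol (so far does the span reach from its median); the margin is as wide as the shift scatters in the class and says nothing of a model's accuracy.

Worked through for this step, 4.6 kcal/mol plus 9.4 kcal/mol equals 14.0 kcal/mol; computed in the conductor-like model of acetonitrile, the barrier is 12.6 kcal/mol, so that 1.4 kcal/mol lies between the two, inside the margin; without the 9.4 kcal/mol of the rule the gap is 8.0 kcal/mol. B3LYP-D3(BJ)/def2-SVP puts this step's gas-phase barrier too low: on the same geometries ωB97M-V/def2-TZVP gives 12.5 kcal/mol.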